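Which bonds have to change in `CO[C:8](=O)[C@@:4]1(C)[CH:3]=[CH:1][CH:5]=[C:9]1CC#N>>CO[C:8](=O)[C@@:9]1(CC#N)[C:4](C)=[CH:3][CH:1]=[CH:5]1`, and how high is the barrier?

C8-C9 forms and C8-C4 breaks. These are the two bonds made and lost outright. C8 is the carbonyl carbon of the ester group, so the whole ester group travels from one ring carbon to its neighbour, and its methoxy part rides along unchanged.

Now walk around the ring. It has five carbons, in the order C4, C3, C1, C5, C9, and C9 closes back onto C4. In the reactant, C4 is the saturated ring atom: it carries the methyl group and the ester group. The two ring double bonds lie between C3 and C1 and between C5 and C9, and C9 carries the cyanomethyl group.

Now look across the arrow. In the product, C9 is the saturated ring atom, carrying the ester group and the cyanomethyl group, while C4 keeps its methyl group. C4 as drawn in the reactant is bonded to four carbons, and so is C9 as drawn in the product. C4 and C9 stay joined by a single bond on both sides of the arrow, and the ring stays five-membered.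

The double bonds have to change places as well. C4-C3 rises to a double bond and C5-C1 rises to a double bond, while C9-C5 drops to a single bond and C1-C3 drops to a single bond. Nothing enters and nothing leaves, so the product is an isomer of the reactant.

With the bond changes in hand, the next question is the height of the barrier.

Each number in a solvent rests on single points at the gas-phase geometries, in electronic energy at B3LYP-D3(BJ)/def2-SVP, and is set against the gas phase; the barrier is counted from the minimum at the reactant end of the path; up to 0.5 kcal/mol counts as about the same. For the passage of the ester group from C4 to C9, the calculation finds a barrier of 30.1 kcal/mol in the gas phase. In the conductor-like model acetonitrile raises the barrier by 0.1 kcal/mol and toluene leaves it unchanged to the tenth of a kcal/mol: both count as about the same as in the gas phase. In SMD acetonitrile raises the barrier by 0.1 kcal/mol and toluene leaves it unchanged to the tenth of a kcal/mol: both count as about the same as in the gas phase. For each solvent the two continuum models, the conductor-like one and SMD, give barriers within 0.5 kcal/mol of each other. The charges are IAO charges. The labelled atoms as drawn are the five ring carbons C1, C3, C4, C5 and C9 and the ester carbon C8, and the bonds that change at them are C8-C9, which forms, C8-C4, which breaks, C4-C3 and C5-C1, which rise to double bonds, and C9-C5 and C1-C3, which drop to single bonds. The labelled atoms bear about as much charge, whatever its sign, at the transition state as at the reactant end of the path. In every 100 steps computed alike whose labelled atoms bear about as much charge, signs aside, at the transition state, acetonitrile in the conductor-like model lowers the barrier in 46, raises it in 18 and leaves it about the same in 36: this step belongs to the 36 with about the same barrier; in SMD acetonitrile leaves this step's barrier about the same.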